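I begin with what the forecaster could see: the structures, the bonds that change, the level and the medium. It could see no number from the calculation. Here is the step: `N(=C(N)N)C(=O)c1n[c:5](c(nc1N)OC)[Cl:3].[n-:6]1cccc1>>c1([c:5](nc(c(n1)N)C(N=C(N)N)=O)-[n:6]1cccc1)OC.[Cl-:3]`.

The step is an attack of an anionic nucleophile on an aromatic carbon that bears a halogen.

I read the drawing. The substrate has a ring of six atoms, two of them nitrogen. C5 is in that ring and bears Cl3. The pyrrolide is a ring of five atoms with the negative charge drawn on N6. C5-N6 forms. C5-Cl3 breaks.

Now the forecaster's reasoning. The forecaster reasoned that the ring nitrogen beside C5 would take up negative charge as the new bond forms. It argued that the acylguanidine group should withdraw further charge through its carbonyl. It expected the amino and methoxy groups to donate electrons into the ring against that. The forecaster judged the pyrrolide a fairly weak nucleophile because its charge is shared across its ring, and it thought attack should cost some of that stabilisation. It reasoned that in the gas phase the anion should sit on the acidic hydrogens of the guanidine group. It expected the anion to give up that binding to reach C5, which should raise the barrier. The forecaster judged that chloride should leave well and that an addition intermediate would be shallow or absent. It expected C5-N6 to be clearly stretched at the transition state. It expected C5-Cl3 to be moderately stretched as the ring carbon puckered out of plane.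

Now I turn to the calculation.

The origin of the coordinates and energies is the neural network potential OrbMol v2.

I fix the terms: counting starts at the complex of the two partners, in gas-phase electronic energy. GFN2-xTB yielded the Wiberg bond orders and the charges.

I take the height of the step next. The computation shows a barrier of 22.7 kcal/mol. The blind forecast of 19.0 kcal/mol for the barrier lies 3.7 kcal/mol under the calculated value. The start is one located arrangement of the partners, in one conformer, which need not be the lowest.

Now the bond that forms. The transition state has C5-N6 measuring 1.81 Å at the saddle. The forecast of 1.88 Å for C5-N6 is 0.07 Å longer than the calculated value. That same structure shows C5-N6 with a bond order of 0.52. The product has C5-N6 at 1.42 Å at the path's end.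

Now the bond that breaks. The reactant has C5-Cl3 at 1.74 Å at the path's start. The transition state shows C5-Cl3 with a bond order of 0.84 at the saddle point. Its geometry has C5-Cl3 measuring 1.83 Å at the saddle point. The forecast of 2.08 Å for C5-Cl3 is 0.25 Å longer than the calculated value. The potential was trained to match ωB97M-V/def2-TZVPD. The energy of the saddle point was lowered by three tenths of a kcal/mol, to match DFT on steps of this kind.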